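`CC(=O)[N-:8]/[N+:6](C)=[N:4]/C.c1coc([C:9]#[CH:7])n1`

Two bonds have to be made, N4-C9 and N8-C7, and two have to give up bond order, N4-N6 and C9-C7, on the way through `CC(=O)[N-:8]/[N+:6](C)=[N:4]/C.c1coc([C:9]#[CH:7])n1>>CC(=O)[N:8]1[N:6](C)[N:4](C)[C:9](c2ncco2)=[CH:7]1`. As drawn, from left to right, this step is a 1,3-dipolar cycloaddition of an azimine to an alkyne.

Take the left-hand partner. It is an open chain of three nitrogens, N8, N6 and N4. N8 carries an acetyl group and the formal negative charge. N6, the middle atom, carries a methyl group and the formal positive charge. N4, at the other end, carries a methyl group and is double-bonded to N6.

The right-hand partner is a terminal alkyne attached to an oxazole ring. C7 is the end carbon and carries one hydrogen. C9 is the inner carbon, and it is bonded directly to the ring carbon that lies between the ring oxygen and the ring nitrogen.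

Now the pairing as drawn. The two ends of the nitrogen chain take the two alkyne carbons: N4 bonds to C9, and N8 bonds to C7. So the methyl-bearing end nitrogen finishes on the carbon with the oxazole, and the acetyl-bearing nitrogen finishes on the carbon with the hydrogen. N4-N6 drops to a single bond. C9-C7 starts as a triple bond and comes out as a double bond. No bond breaks outright: N6 stays attached to both N4 and N8, and C7 stays attached to C9.

The product is a single neutral molecule with no formal charges left. Its new ring is five-membered, made of three nitrogens and two carbons. Going round it, you meet the acetyl-bearing nitrogen, two methyl-bearing nitrogens, the carbon with the oxazole and the carbon with the hydrogen. The ring's double bond lies between the two carbons, and the two methyl groups stand on neighbouring nitrogens.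

How far have N4-C9 and N8-C7 come at the saddle point, and where does that put this step among its class?

Energies are electronic, at B3LYP-D3(BJ)/def2-SVP in the gas phase, counted from the complex of the two partners; how far a bond has come means the share made of its change in Wiberg bond order between the path's two ends. 14.2 kcal/mol up to the saddle point, -57.6 kcal/mol from end to end of the path. At the saddle point N4-C9 measures 2.51 Å (bond order 0.19) and N8-C7 measures 1.93 Å (bond order 0.43). 28%: so far, on the mean, the two forming bonds have come at the saddle point; over 158 steps of the class, computed alike, the median is 30%, and the middle eight tenths run from 28% to 32%: this step lies at the lower edge of that span. Of these steps the half with a reaction energy of -51.5 kcal/mol or under has its saddle points at a median of 29%, the other half at 30%: in this class the two halves do not part clearly; this step is of the more downhill half. Taken class by class, 87 classes computed alike: the classes' saddle points lie at a median of 27% in the third with the most downhill median reaction energies (-107.9 kcal/mol to -31.5 kcal/mol), 39% in the middle third, 51% in the third at the uphill end (-9.5 kcal/mol to +39.7 kcal/mol); this step's class, at -51.5 kcal/mol, belongs to the first third; for related steps textbooks know this direction, the more downhill the earlier the saddle point, as the Hammond postulate.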